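Look for the bonds to be made and the bond to be broken, each by its atom labels, in `N[CH:9]1CC1C=O.O=[C:6]=[NH:1]>>N[C:9]1([C:6](=O)[NH2:1])CC1C=O`. The steps classed with this one are steps that start from two molecules, taken from a public data set and computed anew; they share one pattern of bonds with it: a carbon-carbon bond forms, a hydrogen-nitrogen bond forms, a carbon-hydrogen bond breaks and a carbon-nitrogen double bond becomes a single bond. In the steps of one class the same bonds change and the same ones share an atom; the members have at most 10 non-hydrogen atoms.

Which bonds are they here? C9-C6 forms, N1-H9 forms and C9-H9 breaks, while C6-N1 drops to a single bond. And what are the two molecules? The one on the left carries a three-membered carbon ring. C9 is one corner of that ring and bears an amino group and the hydrogen H9; of the other two corners, one is a methylene and the other bears a formyl group. Its partner is isocyanic acid, a chain of three heavy atoms: C6 stands in the middle, with a double bond to oxygen and a double bond to N1, and N1 bears one hydrogen. Where do the reacting atoms stand at the saddle point? C9, C6, N1 and H9 form a ring of four atoms there. What is new in the product? A carboxamide group now sits on C9: C9 bears the amino group and C6, C6 bears its oxygen and N1, and N1 bears the former H9 beside its own hydrogen.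

Counted from the separated molecules: electronic energies, gas phase, geometries from B3LYP-D3(BJ)/def2-SVP throughout. From M06-2X/def2-TZVP to ωB97M-V/def2-TZVP this step's barrier goes from 62.9 kcal/mol to 62.4 kcal/mol: by -0.5 kcal/mol. Eight of ten of the 76 steps of its class computed alike show a move between -1.6 kcal/mol and +0.5 kcal/mol, with a median of -0.9 kcal/mol: this step lies inside that span. Here the allowance outweighs the class's median move, -0.9 kcal/mol; take the barrier at M06-2X/def2-TZVP of a next step computed alike and add the median of its class; the barrier at ωB97M-V/def2-TZVP should lie within 1.4 kcal/mol of that: the sum lay that near in eight of ten or more of the steps counted. With nothing added this step's barriers at M06-2X/def2-TZVP and at ωB97M-V/def2-TZVP lie 0.5 kcal/mol apart; the sum with the median, 62.0 kcal/mol, is 0.4 kcal/mol off, within the allowance. This step is one of the 76 steps counted.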